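How can one saddle point carry several barriers, and which of them is the barrier of this step?

Two bonds have to be made in `[N-:2]=[N+:3]=[O:4].CCC/[CH:8]=[CH:7]/C>>CCC[C@@H:8]1[O:4][N:3]=[N:2][C@H:7]1C`: O4-C8 and N2-C7. Nothing is drawn as broken outright: C8-C7 drops to a single bond, and O4-N3 drops to a single bond. O4, N3, N2, C7 and C8 then make up a ring of five atoms.

The step drawn here, read from left to right, is a 1,3-dipolar cycloaddition of nitrous oxide to an alkene.

So how high is the saddle point on the way to that ring? And what changes in the answer when we change what we count, or how we compute it? Let us hold the saddle point still and take one setting at a time.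

Here the level is ωB97M-V/def2-TZVP//B3LYP-D3(BJ)/def2-SVP in the gas phase, energies are told in electronic energy and a barrier is measured from the separated molecules, save where something else is named. On that footing the calculation finds a 28.2 kcal/mol barrier in electronic energy above the separated molecules at ωB97M-V/def2-TZVP//B3LYP-D3(BJ)/def2-SVP in the gas phase.

Now we change the kind of energy. With zero-point energy included, the step has a 29.3 kcal/mol barrier in electronic energy with zero-point energy above the separated molecules at ωB97M-V/def2-TZVP//B3LYP-D3(BJ)/def2-SVP in the gas phase. Enthalpy comes next, with a 28.5 kcal/mol barrier in enthalpy above the separated molecules at ωB97M-V/def2-TZVP//B3LYP-D3(BJ)/def2-SVP in the gas phase. Turning to free energy, we meet a 40.2 kcal/mol barrier in free energy (harmonic, 1 atm) above the separated molecules at ωB97M-V/def2-TZVP//B3LYP-D3(BJ)/def2-SVP in the gas phase.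

The vibrations can be treated in another way as well. The treatment of low modes after Grimme gives each vibration an entropy between that of a harmonic oscillator and that of a free rotor, closer to the rotor the softer the vibration, while zero-point energy and enthalpy stay harmonic. This treatment brings a 40.4 kcal/mol barrier in free energy (low modes after Grimme, 1 atm) above the separated molecules at ωB97M-V/def2-TZVP//B3LYP-D3(BJ)/def2-SVP in the gas phase.

What about the standard state? The harmonic vibrations now give a 38.3 kcal/mol barrier in free energy (harmonic, 1 M) above the separated molecules at ωB97M-V/def2-TZVP//B3LYP-D3(BJ)/def2-SVP in the gas phase. With the low modes treated as before, the step shows a 38.5 kcal/mol barrier in free energy (low modes after Grimme, 1 M) above the separated molecules at ωB97M-V/def2-TZVP//B3LYP-D3(BJ)/def2-SVP in the gas phase.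

Next, we keep the geometries and change the level. On the geometries optimised at B3LYP-D3(BJ)/def2-SVP, the saddle point's and those of the minima on both sides, the barrier in electronic energy above the separated molecules in the gas phase comes to 22.9 kcal/mol at B3LYP-D3(BJ)/def2-SVP, 25.8 kcal/mol at B3LYP-D3(BJ)/def2-TZVP, 25.8 kcal/mol at M06-2X/6-31G(d), 31.1 kcal/mol at M06-2X/def2-TZVP and 28.2 kcal/mol at ωB97M-V/def2-TZVP.

How does each level compare with the one that produced the geometries? Going from B3LYP-D3(BJ)/def2-SVP to B3LYP-D3(BJ)/def2-TZVP//B3LYP-D3(BJ)/def2-SVP, in electronic energy in the gas phase, raises the barrier, counted from the separated molecules, by 2.9 kcal/mol. In the same comparison, going from B3LYP-D3(BJ)/def2-SVP to M06-2X/6-31G(d)//B3LYP-D3(BJ)/def2-SVP, in electronic energy in the gas phase, raises the barrier, counted from the separated molecules, by 2.9 kcal/mol. Finally, going from B3LYP-D3(BJ)/def2-SVP to M06-2X/def2-TZVP//B3LYP-D3(BJ)/def2-SVP, in electronic energy in the gas phase, raises the barrier, counted from the separated molecules, by 8.2 kcal/mol.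

Last come the continuum solvent models. Going from the gas phase to a conductor-like polarizable continuum model of acetonitrile at B3LYP-D3(BJ)/def2-SVP, in electronic energy, moves the barrier, counted from the separated molecules, by 0.3 kcal/mol: the two values count as about the same. Then, going from the gas phase to the SMD (solvation model based on density) continuum model of acetonitrile at B3LYP-D3(BJ)/def2-SVP, in electronic energy, lowers the barrier, counted from the separated molecules, by 1.5 kcal/mol. Going from the gas phase to a conductor-like polarizable continuum model of toluene at B3LYP-D3(BJ)/def2-SVP, in electronic energy, moves the barrier, counted from the separated molecules, by 0.1 kcal/mol: the two values count as about the same. Finally, going from the gas phase to the SMD (solvation model based on density) continuum model of toluene at B3LYP-D3(BJ)/def2-SVP, in electronic energy, moves the barrier, counted from the separated molecules, by 0.7 kcal/mol: the two values count as about the same.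

Where does the step lead? The path shows a -5.7 kcal/mol reaction energy in electronic energy between the minima at the two ends of the path at B3LYP-D3(BJ)/def2-SVP in the gas phase. The step ends with a -11.8 kcal/mol reaction energy in electronic energy between the minima at the two ends of the path at ωB97M-V/def2-TZVP//B3LYP-D3(BJ)/def2-SVP in the gas phase.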